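Which groups sit at the reacting atoms of `O=[C:9]1[O:3][CH2:5][CH:2]=[CH:7][C@@H:6]1C1CC1`? The six-membered ring holds an ester group: C9 carries the carbonyl oxygen and is joined to the ring oxygen O3 and to C6. C6 bears the cyclopropyl group, and C5 is a methylene end bound to O3. C6-C9 and C5-O3 break. C6-C7 rises to a double bond, as does C2-C5, while C7-C2 drops to a single bond. O3-C9 rises to a double bond as well. Carbon dioxide leaves, and the diene `C=C/C=C\C1CC1` remains.

What should such a fragmentation cost? The forecaster reasoned that the ring would fragment in one concerted pericyclic motion. The forecaster reasoned that the transition state would have to develop a second carbon-oxygen double bond while the ring was still largely intact. It thought the cyclopropyl group at C6 should lower the barrier slightly. The forecaster argued that carbon dioxide and the conjugated diene should partly compensate for the two bonds lost. The forecaster concluded that the products should lie above the reactant.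

How high is the saddle point? What follows is electronic energy at ωB97M-V/def2-TZVP on geometries from B3LYP-D3(BJ)/def2-SVP in the gas phase wherever nothing else is named, with each barrier counted from the reactant at its lowest located minimum. For this fragmentation the calculation arrives at a barrier in electronic energy above the reactant at its lowest located minimum at ωB97M-V/def2-TZVP//B3LYP-D3(BJ)/def2-SVP in the gas phase that comes to 49.1 kcal/mol. The blind forecast of 44.0 kcal/mol for the barrier in electronic energy above the reactant at its lowest located minimum at ωB97M-V/def2-TZVP//B3LYP-D3(BJ)/def2-SVP in the gas phase came out 5.1 kcal/mol too low.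

Where does the step end? The two products stand at a reaction energy of -0.7 kcal/mol in electronic energy between the separate, relaxed molecules of the two sides at ωB97M-V/def2-TZVP//B3LYP-D3(BJ)/def2-SVP in the gas phase. The blind forecast of 4.0 kcal/mol for the reaction energy in electronic energy between the separate, relaxed molecules of the two sides at ωB97M-V/def2-TZVP//B3LYP-D3(BJ)/def2-SVP in the gas phase came out 4.7 kcal/mol too high.

From where else can the count begin? The path itself opens at a minimum, a starting point of its own, and the calculation has a barrier in electronic energy above the minimum at the reactant end of the path at ωB97M-V/def2-TZVP//B3LYP-D3(BJ)/def2-SVP in the gas phase that comes to 49.1 kcal/mol.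

What do other levels make of the same structures? Keeping the structures of the saddle point and of the minima on both sides as B3LYP-D3(BJ)/def2-SVP gave them, the barrier in electronic energy above the reactant at its lowest located minimum in the gas phase is 43.1 kcal/mol at B3LYP-D3(BJ)/def2-SVP, 48.4 kcal/mol at PBE0-D3(BJ)/def2-SVP, 47.0 kcal/mol at ωB97X-D/6-311+G(d,p), 48.3 kcal/mol at ωB97X-D/def2-TZVP and 49.1 kcal/mol at ωB97M-V/def2-TZVP. Each can also be read as a shift. Set against B3LYP-D3(BJ)/def2-SVP, PBE0-D3(BJ)/def2-SVP//B3LYP-D3(BJ)/def2-SVP raises the barrier, counted from the reactant at its lowest located minimum, by 5.3 kcal/mol, both in electronic energy in the gas phase. Set against B3LYP-D3(BJ)/def2-SVP, ωB97X-D/6-311+G(d,p)//B3LYP-D3(BJ)/def2-SVP raises the barrier, counted from the reactant at its lowest located minimum, by 3.9 kcal/mol, both in electronic energy in the gas phase. Set against B3LYP-D3(BJ)/def2-SVP, ωB97X-D/def2-TZVP//B3LYP-D3(BJ)/def2-SVP raises the barrier, counted from the reactant at its lowest located minimum, by 5.2 kcal/mol, both in electronic energy in the gas phase.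

What remains is the surrounding medium. Going from the gas phase to a conductor-like polarizable continuum model of toluene at B3LYP-D3(BJ)/def2-SVP, in electronic energy, moves the barrier, counted from the reactant at its lowest located minimum, by 0.7 kcal/mol, which counts as about the same. Going from the gas phase to the SMD (solvation model based on density) continuum model of toluene at B3LYP-D3(BJ)/def2-SVP, in electronic energy, moves the barrier, counted from the reactant at its lowest located minimum, by 0.4 kcal/mol, which counts as about the same. Going from the gas phase to a conductor-like polarizable continuum model of acetonitrile at B3LYP-D3(BJ)/def2-SVP, in electronic energy, lowers the barrier, counted from the reactant at its lowest located minimum, by 1.4 kcal/mol.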